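`O=S(=O)(c1ccccc1)[CH:6]=[N+:5]=[N-:7].N#CC[C:4]#[CH:1]`

The question is how high the barrier of the step below stands at each of five levels of theory, all of them taken on the structures of a single optimisation.

In one partner, C6 carries a hydrogen and a phenylsulfonyl group and is bonded to N5, which is in turn bonded to the terminal nitrogen N7. In the other partner, C1 is the alkyne end that carries a hydrogen, and C4 is the inner alkyne carbon, which carries a cyanomethyl group. The step as drawn is `O=S(=O)(c1ccccc1)[CH:6]=[N+:5]=[N-:7].N#CC[C:4]#[CH:1]>>N#CC[C:4]1=[CH:1][C@@H:6](S(=O)(=O)c2ccccc2)[N:5]=[N:7]1`. As drawn, from left to right, this step is a 1,3-dipolar cycloaddition of a diazo compound to an alkyne.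

Two bonds form, C6-C1 and N7-C4, one at each end of the chain of C6, N5 and N7, so a ring closes. In the product that ring has five atoms: C4, C1, C6, N5 and N7. C6-N5, a double bond on the left, drops to a single bond. C1-C4 is a triple bond on the left and a double bond on the right. On the right, the phenylsulfonyl group stands on C6, a ring carbon that still carries its hydrogen, and the cyanomethyl group stands on C4.

The saddle point and the minima on both sides were optimised at B3LYP-D3(BJ)/def2-SVP, and at that saddle point the reacting atoms form a ring of five atoms. Every other level is a single point on those structures. What does each of these levels do to the barrier? How high is the barrier at each of them? And what reaction energy belongs to each level?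

Barriers are counted from the separated molecules; unless something else is named they are given in electronic energy, in the gas phase, at B3LYP-D3(BJ)/def2-SVP. For a change of basis set alone, set against B3LYP-D3(BJ)/def2-SVP, B3LYP-D3(BJ)/def2-TZVP//B3LYP-D3(BJ)/def2-SVP raises the barrier, counted from the separated molecules, by 4.4 kcal/mol, both in electronic energy in the gas phase. For a change of functional on that basis set, set against B3LYP-D3(BJ)/def2-SVP, M06-2X/def2-TZVP//B3LYP-D3(BJ)/def2-SVP raises the barrier, counted from the separated molecules, by 8.6 kcal/mol, both in electronic energy in the gas phase. For a third functional on that same basis set, set against B3LYP-D3(BJ)/def2-SVP, ωB97M-V/def2-TZVP//B3LYP-D3(BJ)/def2-SVP raises the barrier, counted from the separated molecules, by 6.6 kcal/mol, both in electronic energy in the gas phase. For a fourth functional, on the basis set of the geometry's own level, set against B3LYP-D3(BJ)/def2-SVP, ωB97X-D/def2-SVP//B3LYP-D3(BJ)/def2-SVP raises the barrier, counted from the separated molecules, by 4.5 kcal/mol, both in electronic energy in the gas phase.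

Now the barriers themselves. Keeping the structures of the saddle point and of the minima on both sides as B3LYP-D3(BJ)/def2-SVP gave them, the barrier in electronic energy above the separated molecules in the gas phase is 8.6 kcal/mol at B3LYP-D3(BJ)/def2-SVP, 13.0 kcal/mol at B3LYP-D3(BJ)/def2-TZVP, 17.2 kcal/mol at M06-2X/def2-TZVP, 15.2 kcal/mol at ωB97M-V/def2-TZVP and 13.1 kcal/mol at ωB97X-D/def2-SVP.

There remains the energy of the whole step, from the two partners to the ring. The calculation arrives at a -60.4 kcal/mol reaction energy in electronic energy between the separate, relaxed molecules of the two sides at B3LYP-D3(BJ)/def2-SVP in the gas phase. For the change of basis set alone, the entry is a -52.7 kcal/mol reaction energy in electronic energy between the separate, relaxed molecules of the two sides at B3LYP-D3(BJ)/def2-TZVP//B3LYP-D3(BJ)/def2-SVP in the gas phase. The next level yields a -53.3 kcal/mol reaction energy in electronic energy between the separate, relaxed molecules of the two sides at M06-2X/def2-TZVP//B3LYP-D3(BJ)/def2-SVP in the gas phase. After it comes a -58.4 kcal/mol reaction energy in electronic energy between the separate, relaxed molecules of the two sides at ωB97M-V/def2-TZVP//B3LYP-D3(BJ)/def2-SVP in the gas phase. The remaining level yields a -64.3 kcal/mol reaction energy in electronic energy between the separate, relaxed molecules of the two sides at ωB97X-D/def2-SVP//B3LYP-D3(BJ)/def2-SVP in the gas phase.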